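`C[C:2]#[N+:1][S-:9].CC(=O)O[C:4]1=[CH:3]CCC1`

A methyl group sits on C2 of the nitrile sulfide `C[C:2]#[N+:1][S-:9]`, and the chain runs from C2 by a triple bond to N1 and on to S9, with a formal plus on N1 and a formal minus on S9. An acetoxy group sits on C4 of the cyclopentene `CC(=O)O[C:4]1=[CH:3]CCC1`, joined through its ester oxygen, and C4 is double-bonded to C3, which carries one hydrogen. Each of these two ring carbons has a methylene next to it, and three methylenes in all complete the five-membered ring.

The two ends of the three-atom chain, C2 and S9, meet the two ends of the double bond. The reaction as drawn is `C[C:2]#[N+:1][S-:9].CC(=O)O[C:4]1=[CH:3]CCC1>>CC(=O)O[C@@:4]12CCC[C@@H:3]1[S:9][N:1]=[C:2]2C`. C2 goes to C4, the carbon with the acetoxy group, and S9 goes to C3, the carbon with the hydrogen. C2-C4 forms and S9-C3 forms in the same step. C2-N1 drops to a double bond, and C4-C3 drops to a single bond. Nitrogen and sulfur stay joined by a single bond, and the product as drawn has no formal charges. The new ring in the product holds five atoms: C4, C3, S9, N1 and C2. It shares C4-C3 with the old carbon ring, so the product is a fused pair of five-membered rings. In the product C4 has no hydrogen: its four neighbours are the acetoxy oxygen, a ring methylene, C3 and C2. C2 keeps its methyl group.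

How high is the barrier to this ring closure?

Energies are electronic, at B3LYP-D3(BJ)/def2-SVP; the barrier is counted from the complex of the two partners; each number in a solvent rests on single points at the gas-phase geometries and is set against the gas phase; 0.5 kcal/mol or less counts as about the same. The calculation gives this ring closure a barrier of 16.8 kcal/mol in the gas phase. Acetonitrile raises the barrier by 2.1 kcal/mol in the conductor-like model and raises it by 2.5 kcal/mol in SMD. Toluene raises the barrier by 1.1 kcal/mol in the conductor-like model and raises it by 1.7 kcal/mol in SMD. In the conductor-like model the barrier comes out 1.0 kcal/mol higher in acetonitrile than in toluene. By charge is meant the IAO charge. The labelled atoms are C2, N1 and S9 of the nitrile sulfide and C3 and C4 of the cyclopentene ring; at them C2-C4 and S9-C3 form, C2-N1 drops to a double bond and C4-C3 drops to a single bond. The labelled atoms bear 0.11 e less charge, whatever its sign, at the transition state than at the reactant end of the path. Take 100 steps computed alike whose labelled atoms bear over 0.10 e less charge, signs aside, at the transition state: acetonitrile in the conductor-like model lowers the barrier in 31 of them, leaves it about the same in 35 and raises it in 34; this step is among the 34 with the higher barrier; in SMD acetonitrile raises this step's barrier.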